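Look at the reactant `[CH3:7][CH:1](O)[C:5](C)(C)[N:2]=O` with me before anything else. C5 is a carbon with no hydrogen: it carries two methyl groups, the nitroso nitrogen N2 and the neighbour C1. C1 carries a hydroxyl group, one hydrogen and the methyl carbon C7. The products are the enol `CC(C)=CO` and the nitroso compound `CN=O`.

Which bonds must change? You can read it off the drawings. C1-C7 breaks and C5-N2 breaks. C7-N2 forms, so the methyl group ends up on nitrogen. C5-C1 rises to a double bond in the enol. The four reacting atoms C1, C5, N2 and C7 make up a ring of four atoms at the transition state.

What would you say with only the structures in hand? A forecaster who saw no number reasoned as follows. The forecaster argued that a saturated carbon could not bridge two centres the way a hydrogen can. The methyl group should therefore be largely detached at the saddle point, and the forecaster expected that to make the transfer expensive. Some relief was expected from the groups on C5, on C1 and on nitrogen. The forecaster reasoned that the methyl group would have to leave C1 before N2 could capture it, so C1-C7 should change before C7-N2. The forecaster judged the exchange of bonds to be roughly thermoneutral, and it reasoned that the transition state should therefore be central. It thought the two cleavages were unequal in ease, so the path should run in two stages.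

Now follow the path from the reactant end. Two conventions come beforehand: energies are given in electronic energy at B3LYP-D3(BJ)/def2-SVP in the gas phase, unless something else is named, and a barrier is counted from the minimum at the reactant end of the path, and bond orders are Wiberg bond orders in the IAO basis. Where do the three bonds stand at the start of the stretch? In the calculation, at 3% of the stretch of the path in which the bonds change the electronic energy at B3LYP-D3(BJ)/def2-SVP in the gas phase is 29.0 kcal/mol above the minimum at the reactant end of the path, with C7-N2 at 2.32 Å (bond order 0.05), C1-C7 at 1.79 Å (0.91), C5-N2 at 1.55 Å (0.89).

How high is the top? The path's own summit gives a barrier of 59.3 kcal/mol in electronic energy above the minimum at the reactant end of the path at B3LYP-D3(BJ)/def2-SVP in the gas phase. A second level on the same geometries gives a barrier of 69.4 kcal/mol in electronic energy above the minimum at the reactant end of the path at ωB97M-V/def2-TZVP//B3LYP-D3(BJ)/def2-SVP in the gas phase. On the height, the blind forecast of 58.0 kcal/mol for the barrier in electronic energy above the minimum at the reactant end of the path at B3LYP-D3(BJ)/def2-SVP in the gas phase came out 1.3 kcal/mol too low, which counts as a hit.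

Where along the stretch is that summit? You find that the transition state lies at 38% of the stretch of the path in which the bonds change. The blind forecast that the transition state would be central holds: judged by how far the bond changes have come, the transition state is central.

Next, keep your eye on the two bonds that break. As for their sequence, along the path C5-N2 lags behind C1-C7. And the methyl carbon's old bond against its new one: the blind forecast that C1-C7 would change before C7-N2 along the path stays open: the calculation does not settle it. Regarding the shape of the path as a whole, the forecast that the path would run in two stages does not hold: along the path the bonds change in one stage.

What is left to look at? The product end, where the methyl group belongs to nitrogen and the two fragments part: at 99% of the stretch of the path in which the bonds change the electronic energy at B3LYP-D3(BJ)/def2-SVP in the gas phase is 26.5 kcal/mol above the minimum at the reactant end of the path, with C7-N2 at 1.50 Å (bond order 0.98), C1-C7 at 2.75 Å (0.01), C5-N2 at 2.33 Å (0.12).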